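`CO[CH2:3][CH2:4][O:8][CH:2]=[O:5]>>CO[CH:3]=[CH2:4].[O:8]=[CH:2][OH:5]`

`C[CH2:3][CH2:4][O:8][CH:2]=[O:5]>>C[CH:3]=[CH2:4].[O:8]=[CH:2][OH:5]`

The two reactions drawn here belong to one class: read from left to right, each is an ester pyrolysis (syn elimination of an acid from a carboxylic or carbonic ester).

Both the 2-methoxyethyl member and the propyl member share one reacting core: a formate ester whose carbonyl carbon C2 carries O5 and the ester oxygen O8, with O8 joined to the methylene carbon C4, and C4 joined to C3, which carries H3. In each reaction H3 passes from C3 to O5: H3-O5 forms and H3-C3 breaks, and C4-O8 breaks in the same step. C3-C4 rises to a double bond, O8-C2 rises to a double bond, and C2-O5 drops to a single bond. At the transition state the reacting atoms form a ring of six atoms. The one group that is changed sits on C3, an atom that loses a bond: a methoxy group in the 2-methoxyethyl member, a methyl group in the propyl member. The 2-methoxyethyl member gives methyl vinyl ether and formic acid; the propyl member gives propene and formic acid.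

The two barriers have one kind of zero: the reactant at its lowest located minimum; both kinds of energy rest on the geometries computed at B3LYP-D3(BJ)/def2-SVP, and the harmonic frequencies are computed there too; two barriers that lie 1.0 kcal/mol or less apart count as too close to call; all barriers here come from one level, B3LYP-D3(BJ)/def2-SVP, in the gas phase; for the free energies every molecule counts as an ideal gas at 1 atm and 298.15 K.

In electronic energy, the 2-methoxyethyl member has a barrier of 51.2 kcal/mol and the propyl member one of 49.8 kcal/mol: the propyl member has the lower one, by 1.4 kcal/mol.

In free energy the calculation gives 46.0 kcal/mol for the 2-methoxyethyl member and 44.7 kcal/mol for the propyl member; the propyl member's is the lower by 1.3 kcal/mol.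

From electronic energy to free energy the 2-methoxyethyl member's barrier moves by -5.2 kcal/mol and the propyl member's by -5.1 kcal/mol: the gap (the propyl member's barrier less the 2-methoxyethyl member's) goes from -1.4 kcal/mol to -1.3 kcal/mol and so moves by 0.1 kcal/mol.

Across 157 counted pairs of 169 reactions in this class, by size, the median move is 4.9 kcal/mol for a barrier and 0.4 kcal/mol for a gap, and eight gaps of ten move by 1.1 kcal/mol or less; among the 105 pairs with a called gap in electronic energy the order is the same in free energy for 98, the other way round for none and too close to call for 7; the count holds this pair too.

With a further pair of the class in view, carry the gap over from electronic energy to free energy unchanged and allow 1.1 kcal/mol, which covers eight cases of ten; a single barrier is another matter: its median move, 4.9 kcal/mol, is at least twice the gap's, 0.4 kcal/mol; the 1.1 kcal/mol comes from the spread of the gaps' moves and holds nothing of the error of the harmonic treatment.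

Here the gap moves by 0.1 kcal/mol and so lies within the 1.1 kcal/mol that eight of ten keep; the pair's order holds: the propyl member has the lower barrier in electronic energy and in free energy.

How often such an estimate holds was counted on some computed cases of the class; for further cases it may hold less often.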